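Here is the step for today: `FC(F)(F)/[CH:3]=[CH:2]/[CH:4]=[CH2:1].O=C[C:5](Cl)=[CH2:9]>>O=C[C@:5]1(Cl)[CH2:1][CH:4]=[CH:2][C@H:3](C(F)(F)F)[CH2:9]1`. What has to be made and broken? Two bonds form, C1-C5 and C3-C9. Along the chain, C1-C4 drops to a single bond, C2-C3 drops to a single bond, and C4-C2 rises to a double bond. C5-C9 drops to a single bond as well. As drawn, from left to right, this step is a Diels-Alder reaction.

Now read the groups off the drawing. The trifluoromethyl group stands on C3, and C5 carries a chlorine and a formyl group. C1 and C9 are methylene ends. In the product, C1, C4, C2, C3, C9 and C5 make up a six-membered ring. At the saddle point the reacting atoms form a ring of six atoms, and the shape is endo, with the formyl group's carbonyl s-cis to the reacting C5-C9 double bond.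

The saddle point and the minima on both sides were optimised at B3LYP-D3(BJ)/def2-SVP, and every other level you meet today is a single point on those structures. Two questions are open. How high is the barrier at the geometry's own level? And how far does that number differ from level to level?

Here the level is B3LYP-D3(BJ)/def2-SVP in the gas phase, energies are told in electronic energy and a barrier is measured from the separated molecules, save where something else is named. The calculation gives an 8.7 kcal/mol barrier in electronic energy above the separated molecules at B3LYP-D3(BJ)/def2-SVP in the gas phase. For the step as a whole it finds a reaction energy of -49.0 kcal/mol in electronic energy between the separate, relaxed molecules of the two sides at B3LYP-D3(BJ)/def2-SVP in the gas phase.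

Another functional and another basis set at once: what about B3LYP/6-31G(d)? Single points there yield a 19.0 kcal/mol barrier in electronic energy above the separated molecules at B3LYP/6-31G(d)//B3LYP-D3(BJ)/def2-SVP in the gas phase. The two sides of the step stand at a reaction energy of -38.0 kcal/mol in electronic energy between the separate, relaxed molecules of the two sides at B3LYP/6-31G(d)//B3LYP-D3(BJ)/def2-SVP in the gas phase. With B3LYP-D3(BJ)/def2-SVP as the reference, B3LYP/6-31G(d)//B3LYP-D3(BJ)/def2-SVP gives a barrier, counted from the separated molecules, that is 10.3 kcal/mol higher, in electronic energy in the gas phase.

Same basis set, another functional: what about B3LYP-D3(BJ)/6-31G(d)? Here you get an 8.6 kcal/mol barrier in electronic energy above the separated molecules at B3LYP-D3(BJ)/6-31G(d)//B3LYP-D3(BJ)/def2-SVP in the gas phase. The step itself comes out with a reaction energy of -47.8 kcal/mol in electronic energy between the separate, relaxed molecules of the two sides at B3LYP-D3(BJ)/6-31G(d)//B3LYP-D3(BJ)/def2-SVP in the gas phase. With B3LYP-D3(BJ)/def2-SVP as the reference, B3LYP-D3(BJ)/6-31G(d)//B3LYP-D3(BJ)/def2-SVP moves the barrier, counted from the separated molecules, by no more than 0.1 kcal/mol, in electronic energy in the gas phase: the two values count as about the same.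

Finally, keep the functional of the optimisation and take another basis set: what does B3LYP-D3(BJ)/def2-TZVP say? This single point has a 13.5 kcal/mol barrier in electronic energy above the separated molecules at B3LYP-D3(BJ)/def2-TZVP//B3LYP-D3(BJ)/def2-SVP in the gas phase. For the step you find a reaction energy of -40.0 kcal/mol in electronic energy between the separate, relaxed molecules of the two sides at B3LYP-D3(BJ)/def2-TZVP//B3LYP-D3(BJ)/def2-SVP in the gas phase. With B3LYP-D3(BJ)/def2-SVP as the reference, B3LYP-D3(BJ)/def2-TZVP//B3LYP-D3(BJ)/def2-SVP gives a barrier, counted from the separated molecules, that is 4.8 kcal/mol higher, in electronic energy in the gas phase. Outside that comparison, ωB97M-V/def2-TZVP, which benchmarks usually find more accurate, gives this step a barrier of 16.6 kcal/mol and a reaction energy of -49.8 kcal/mol on the same geometries.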